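Which bonds have to be made, and which have to change, in `C/[CH:3]=[S+:9]/[O-:8].C=CC(=O)[CH:4]=[CH2:6]>>C=CC(=O)[C@@H:4]1[C@H:3](C)[S:9][O:8][CH2:6]1`? C3-C4 is a new bond, and so is O8-C6. C3-S9 drops to a single bond, and C4-C6 drops to a single bond. S9-O8 is drawn as a single bond on both sides. On the left, C3 carries a methyl group and a double bond to S9, while S9 carries the formal positive charge and O8 the formal negative one. Also on the left, C4 and C6 are the two carbons of one vinyl group on the carbonyl carbon, and the other vinyl group stays as it is. At the saddle point the reacting atoms form a ring of five atoms, and the shape is endo, with the ketone's carbonyl group s-cis to the reacting C4-C6 double bond. As drawn, from left to right, this step is a 1,3-dipolar cycloaddition of a sulfine (a thiocarbonyl oxide) to an alkene.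

What has to be known before a barrier for this step means anything? The level of theory behind the number. The saddle point and the minima on both sides were optimised at B3LYP-D3(BJ)/def2-SVP in the gas phase, and every other level here is a single point on those structures. How far does the barrier differ from one level to another? How far does the reaction energy differ? Unless something else is named, an energy here is an electronic energy at B3LYP-D3(BJ)/def2-SVP in the gas phase, and a barrier is counted from the separated molecules.

Start with the shifts, ahead of any barrier itself. To begin with, set against B3LYP-D3(BJ)/def2-SVP, B3LYP/6-31G(d)//B3LYP-D3(BJ)/def2-SVP raises the barrier, counted from the separated molecules, by 10.0 kcal/mol, both in electronic energy in the gas phase. With the basis set of the geometry's own level kept, set against B3LYP-D3(BJ)/def2-SVP, PBE0-D3(BJ)/def2-SVP//B3LYP-D3(BJ)/def2-SVP moves the barrier, counted from the separated molecules, by 0.8 kcal/mol, which counts as about the same, both in electronic energy in the gas phase. Then come two levels that share one functional and differ in basis set. For the one, set against B3LYP-D3(BJ)/def2-SVP, ωB97X-D/6-311+G(d,p)//B3LYP-D3(BJ)/def2-SVP raises the barrier, counted from the separated molecules, by 8.1 kcal/mol, both in electronic energy in the gas phase. For the other, set against B3LYP-D3(BJ)/def2-SVP, ωB97X-D/def2-TZVP//B3LYP-D3(BJ)/def2-SVP raises the barrier, counted from the separated molecules, by 14.0 kcal/mol, both in electronic energy in the gas phase.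

What are the barriers themselves, in that same order? The reference point is a barrier in electronic energy above the separated molecules at B3LYP-D3(BJ)/def2-SVP in the gas phase that comes to 2.2 kcal/mol. Next stands a barrier in electronic energy above the separated molecules at B3LYP/6-31G(d)//B3LYP-D3(BJ)/def2-SVP in the gas phase that comes to 12.2 kcal/mol. The third level comes with two starting points, a barrier in electronic energy above the separated molecules at PBE0-D3(BJ)/def2-SVP//B3LYP-D3(BJ)/def2-SVP in the gas phase that comes to 1.4 kcal/mol and a barrier in electronic energy above the complex of the two partners at PBE0-D3(BJ)/def2-SVP//B3LYP-D3(BJ)/def2-SVP in the gas phase that comes to 8.6 kcal/mol. Keep basis-set superposition in mind: with a double-zeta basis, partners that sit close use each other's basis functions, so the complex and the saddle point both come out a few kcal/mol too low relative to the separated molecules. Then comes a barrier in electronic energy above the separated molecules at ωB97X-D/6-311+G(d,p)//B3LYP-D3(BJ)/def2-SVP in the gas phase that comes to 10.2 kcal/mol. The closing barrier is a barrier in electronic energy above the separated molecules at ωB97X-D/def2-TZVP//B3LYP-D3(BJ)/def2-SVP in the gas phase that comes to 16.2 kcal/mol.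

That leaves the second question, the energy between the two sides, taken in the same order of levels. The geometry's own level returns a reaction energy of -41.8 kcal/mol in electronic energy between the separate, relaxed molecules of the two sides at B3LYP-D3(BJ)/def2-SVP in the gas phase. Next stands a reaction energy of -31.8 kcal/mol in electronic energy between the separate, relaxed molecules of the two sides at B3LYP/6-31G(d)//B3LYP-D3(BJ)/def2-SVP in the gas phase. The third level yields a reaction energy of -48.7 kcal/mol in electronic energy between the separate, relaxed molecules of the two sides at PBE0-D3(BJ)/def2-SVP//B3LYP-D3(BJ)/def2-SVP in the gas phase. The pair that shares a functional opens with a reaction energy of -40.3 kcal/mol in electronic energy between the separate, relaxed molecules of the two sides at ωB97X-D/6-311+G(d,p)//B3LYP-D3(BJ)/def2-SVP in the gas phase. The closing entry is a reaction energy of -29.3 kcal/mol in electronic energy between the separate, relaxed molecules of the two sides at ωB97X-D/def2-TZVP//B3LYP-D3(BJ)/def2-SVP in the gas phase.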